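Which groups sit on or next to the reacting atoms? You can read them off the reaction as drawn: `FC(F)[C:7]#[N+:5][S-:2].c1csc([CH:3]=[O:1])c1>>FC(F)[C:7]1=[N:5][S:2][O:1][C@H:3]1c1cccs1`. As drawn, from left to right, this step is a 1,3-dipolar cycloaddition of a nitrile sulfide to a carbonyl group. This way round is one of two ways in which these two partners could add; calculation alone does not settle which way such partners take in an experiment. On the left you have the nitrile sulfide: a difluoromethyl group on C7, a triple bond from C7 to N5, and S2 at the other end, with the formal plus charge on N5 and the formal minus charge on S2. Its partner is an aldehyde: C3 carries one hydrogen and the thiophene ring, joined at the ring carbon next to the ring sulfur, and O1 is the carbonyl oxygen. Which bonds have to change? C7-C3 forms between the nitrile carbon and the carbonyl carbon, and S2-O1 forms between sulfur and oxygen. C3-O1 drops to a single bond, and C7-N5 is drawn double on the right. What is new in the product? A five-membered ring closes through C7, N5, S2, O1 and C3, and the formal charges are gone. C3 is now a drawn stereocentre, and S2 now bears O1. Geometries from B3LYP-D3(BJ)/def2-SVP; on them electronic energies in the gas phase, barriers from the separated molecules. At M06-2X/def2-TZVP this step's barrier is 19.2 kcal/mol, at ωB97M-V/def2-TZVP 16.7 kcal/mol: a move by -2.5 kcal/mol. The 52 steps of its class computed alike show -1.9 kcal/mol in the median for that change, eight of ten between -2.4 kcal/mol and -1.4 kcal/mol: this step lies under the lower end of that span. For a next step computed alike, put the ωB97M-V/def2-TZVP barrier at the M06-2X/def2-TZVP barrier plus the class's median, allowance 0.5 kcal/mol: it held in eight of ten or more of these steps. The bare distance between this step's two barriers is 2.5 kcal/mol; the sum with the median, 17.3 kcal/mol, is 0.6 kcal/mol off, outside the allowance. None of the 52 steps counted is this step.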